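Look at what sits on the reacting atoms in `Br[C:2]([CH:3]=[CH2:8])=[CH2:5].CC(C)(C)C[CH:1]=[O:7]>>CC(C)(C)C[C@H:1]1[CH2:8][CH:3]=[C:2](Br)[CH2:5][O:7]1`. Bromine sits on C2, an inner carbon of `[CH2:8]=[CH:3][C:2](=[CH2:5])Br`, right next to the methylene end C5. C3 carries a hydrogen and stands next to the other methylene end, C8. In `CC(C)(C)C[CH:1]=[O:7]` the aldehyde carbon C1 bears a hydrogen and a neopentyl chain, and O7 is bound to C1 alone. Two bonds form, C8-C1 and C5-O7, and a ring of six atoms closes with the bromine still on C2. C3-C2 rises to a double bond. C8-C3, C2-C5 and C1-O7 each drop to a single bond.

As drawn, from left to right, this step is a hetero-Diels-Alder reaction of a diene with a heterodienophile.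

The forecaster reasoned that the carbon-oxygen double bond was strong and that its orbital match with an ordinary diene was mediocre. The forecaster judged that the purely alkyl chain on C1 gave no electronic activation and added some cost on approach. It reasoned that the bromine did little for a carbonyl partner. The forecaster concluded that the barrier would be distinctly above that of an all-carbon pair. The forecaster argued that one of the lost double bonds belonged to a strong carbonyl. It expected a smaller release of energy than for an all-carbon pair, with the cyclic product still downhill.

Now the climb itself. The setting, unless another is named: electronic energy, ωB97M-V/def2-TZVP//B3LYP-D3(BJ)/def2-SVP, the gas phase, with a barrier measured from the separated molecules. The transition state computed for this step is the exo one. The calculation finds a 27.7 kcal/mol barrier at ωB97M-V/def2-TZVP//B3LYP-D3(BJ)/def2-SVP in the gas phase, in electronic energy, above the separated molecules. On the height of the saddle point, the blind forecast of 29.0 kcal/mol for the barrier in electronic energy above the separated molecules at ωB97M-V/def2-TZVP//B3LYP-D3(BJ)/def2-SVP in the gas phase was 1.3 kcal/mol too high, which counts as a hit.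

Zero-point energy is the vibrational energy that a molecule keeps even at absolute zero. Including it gives a 29.7 kcal/mol barrier at ωB97M-V/def2-TZVP//B3LYP-D3(BJ)/def2-SVP in the gas phase, in electronic energy with zero-point energy, above the separated molecules. The next step along the line is a 28.8 kcal/mol barrier at ωB97M-V/def2-TZVP//B3LYP-D3(BJ)/def2-SVP in the gas phase, in enthalpy, above the separated molecules. Then comes a 43.0 kcal/mol barrier at ωB97M-V/def2-TZVP//B3LYP-D3(BJ)/def2-SVP in the gas phase, in free energy (harmonic, 1 atm), above the separated molecules. A different handling of the low modes brings a 43.8 kcal/mol barrier at ωB97M-V/def2-TZVP//B3LYP-D3(BJ)/def2-SVP in the gas phase, in free energy (low modes after Grimme, 1 atm), above the separated molecules. A change of standard state gives a 41.1 kcal/mol barrier at ωB97M-V/def2-TZVP//B3LYP-D3(BJ)/def2-SVP in the gas phase, in free energy (harmonic, 1 M), above the separated molecules, and with both changes the figure is a 42.0 kcal/mol barrier at ωB97M-V/def2-TZVP//B3LYP-D3(BJ)/def2-SVP in the gas phase, in free energy (low modes after Grimme, 1 M), above the separated molecules.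

From where is the climb counted? Everything so far starts at the separated molecules. The other start is the minimum at the reactant end of the path, where the two partners sit as a complex. That start gives a 29.7 kcal/mol barrier at ωB97M-V/def2-TZVP//B3LYP-D3(BJ)/def2-SVP in the gas phase, in electronic energy, above the complex of the two partners. In free energy the same start gives a 35.6 kcal/mol barrier at ωB97M-V/def2-TZVP//B3LYP-D3(BJ)/def2-SVP in the gas phase, in free energy (harmonic, 1 atm), above the complex of the two partners. Counted from the complex of the two partners the barrier in electronic energy at B3LYP-D3(BJ)/def2-SVP in the gas phase is 3.3 kcal/mol higher than counted from the separated molecules. The depth of the complex is no sharp number here: in a double-zeta basis close partners borrow each other's basis functions, and that lowers both the complex and the transition state by a few kcal/mol against the separated molecules.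

Where does the step lead? The path ends with a reaction energy of -26.4 kcal/mol at ωB97M-V/def2-TZVP//B3LYP-D3(BJ)/def2-SVP in the gas phase, in electronic energy, between the minima at the two ends of the path. The geometry method has a reaction energy of -24.9 kcal/mol at B3LYP-D3(BJ)/def2-SVP in the gas phase, in electronic energy, between the minima at the two ends of the path. The two sides give a reaction energy of -28.4 kcal/mol at ωB97M-V/def2-TZVP//B3LYP-D3(BJ)/def2-SVP in the gas phase, in electronic energy, between the separate, relaxed molecules of the two sides. As for the energy of the whole change, the blind forecast of -19.0 kcal/mol for the reaction energy in electronic energy between the separate, relaxed molecules of the two sides at ωB97M-V/def2-TZVP//B3LYP-D3(BJ)/def2-SVP in the gas phase was 9.4 kcal/mol too high.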